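Look first at what the drawing gives you. On the left stands `[CH:2]#[N+:4][CH2-:8]`, a chain of three atoms: C2 carries one hydrogen and a triple bond to N4, N4 bears the formal plus charge, and C8 is a methylene end with the formal minus charge. Its partner is `C[C:1](C(F)F)=[O:3]`, where C1 is the carbon of the carbonyl group: it is double-bonded to O3 and carries a methyl group and a difluoromethyl group. The two fluorine atoms sit on the carbon next to C1, and C1 itself carries no hydrogen. In the drawing, C2 and C8 are the two ends of the chain, and C1 and O3 are the two ends of the carbonyl group. Put the two side by side and you have the whole step: `[CH:2]#[N+:4][CH2-:8].C[C:1](C(F)F)=[O:3]>>C[C@@:1]1(C(F)F)[CH:2]=[N:4][CH2:8][O:3]1`.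

The step drawn here, read from left to right, is a 1,3-dipolar cycloaddition of a nitrile ylide to a carbonyl group.

Now read the right-hand side. The product as drawn holds a five-membered ring. Walk round it and you pass C1, C2, N4, C8 and O3. Two bonds form, C2-C1 and C8-O3, while C1-O3 drops to a single bond and C2-N4 drops to a double bond. C1 keeps its methyl group and its difluoromethyl group, and C2 keeps its hydrogen. Neither N4 nor C8 carries a formal charge there.

You need two conventions for the numbers ahead. Unless something else is named, an energy here is an electronic energy at B3LYP-D3(BJ)/def2-SVP in the gas phase, and a barrier is counted from the complex of the two partners. The bond orders are of Wiberg's kind, in the IAO basis and the charges are IAO charges.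

Watch the atoms C2, C1, C8 and O3: 25% into the stretch of the path in which the bonds change, the electronic energy at B3LYP-D3(BJ)/def2-SVP in the gas phase stands at 3.1 kcal/mol above the complex of the two partners; C2-C1 is 2.23 Å long (bond order 0.25), C8-O3 is 2.56 Å long (0.10). Where does the transition state lie? The transition state lies at 35% of the stretch of the path in which the bonds change. How high is the barrier there? The calculation arrives at a 3.6 kcal/mol barrier in electronic energy above the complex of the two partners at B3LYP-D3(BJ)/def2-SVP in the gas phase. Beside it stands a 4.1 kcal/mol barrier in electronic energy above the complex of the two partners at ωB97M-V/def2-TZVP//B3LYP-D3(BJ)/def2-SVP in the gas phase.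

How far have the bond changes come at that point? Judged by how far the bond changes have come at the transition state, 25% on average (under 40% early, over 60% late), the transition state is early; the per cent of the stretch says where it lies on the way, which is another measure. Which of the two new bonds, C2-C1 or C8-O3, has come further there? At the transition state, C8-O3 is less advanced than C2-C1. And over the path, do C2-C1 and C8-O3 change together or one after the other? Along the path C8-O3 lags behind C2-C1. The path has a single stage.

Turn now to C2 and C1, then to C8 and O3: 97% into the stretch of the path in which the bonds change, the electronic energy at B3LYP-D3(BJ)/def2-SVP in the gas phase stands at 39.5 kcal/mol below the complex of the two partners; C2-C1 is 1.54 Å long (bond order 0.95), C8-O3 is 1.64 Å long (0.83). At 97% of that stretch the path is not yet at its end: the energy there lies 10.8 kcal/mol above the minimum at the product end of the path. In the calculation, the step as a whole comes to a -50.3 kcal/mol reaction energy in electronic energy between the minima at the two ends of the path at B3LYP-D3(BJ)/def2-SVP in the gas phase.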